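At the reactant end of the path, before any bond has started to change, the molecule is `CCOc1ccc(-[c:1]2[n:2][s:9][c:8](=O)[o:5]2)s1`, a neutral species with two rings joined by one carbon-carbon bond. The step as drawn runs `CCOc1ccc(-[c:1]2[n:2][s:9][c:8](=O)[o:5]2)s1>>CCOc1ccc([C:1]#[N+:2][S-:9])s1.O=[C:8]=[O:5]`. As drawn, from left to right, this step is a loss of carbon dioxide from a 1,3,4-oxathiazol-2-one to a nitrile sulfide.

The heterocycle is a five-membered ring. Read around it, its atoms are C1, N2, S9, C8 and O5, and the bond from O5 back to C1 closes the ring. C1 is bonded inside the ring to N2 and O5, and it carries the thiophene ring as its substituent. N2 stands between C1 and S9 and bears no substituent. S9 stands between N2 and C8 and also bears none. C8 is bonded inside the ring to S9 and O5, and it carries a carbonyl oxygen outside the ring. O5 links C8 to C1 and bears no substituent.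

The thiophene is joined to C1 through a ring carbon next to its own sulfur, an atom that carries no label. The other carbon next to that sulfur bears an ethoxy group. The thiophene and its ethoxy group are drawn alike on both sides of the reaction.

Two bonds break, C1-O5 and S9-C8. Both are bonds of the heterocycle, and C8-O5 stands between them. The step draws no new bond between atoms that are unbonded in the reactant. The ring opens into two fragments. C8 and O5 depart with the carbonyl oxygen as carbon dioxide, a neutral molecule in which C8-O5 is drawn as a double bond. The other fragment keeps the thiophene on C1 and ends in the chain C1, N2, S9. There C1-N2 is drawn as a triple bond, N2 has a formal positive charge and S9 a formal negative charge. The reactant as drawn has no formal charges. These are the changes that the path from the reactant to the two products has to carry.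

A bond's progress is the share made of its change in Wiberg bond order from end to end of the path; the energies, electronic, in the gas phase, at B3LYP-D3(BJ)/def2-SVP, count from the minimum at the reactant end of the path. The barrier comes to 33.3 kcal/mol, the reaction energy to +8.1 kcal/mol. The saddle point in numbers: C1-O5 2.05 Å (bond order 0.27) and S9-C8 2.12 Å (bond order 0.58). 59%: so far, on the mean, the two breaking bonds have come at the saddle point; over 237 steps of the class, computed alike, the median is 62%, and the middle eight tenths run from 61% to 63%: this step lies under the lower end of that span. Cut in two at their median reaction energy, +8.3 kcal/mol, these steps stand so: the less uphill half has its saddle points at a median of 62%, the other half at 62%: within a point of each other: in this class the two halves do not part; this step is of the less uphill half. Three classes, computed alike and ordered by their median reaction energies, each with that median and, behind it, the median of how far the bonds have come at its saddle points: 33 steps of the kind a transfer of two hydrogens from a dihydroarene to an alkene, drawn as one step: -39.0 kcal/mol, 40%; 246 steps of the kind a retro-Diels-Alder loss of carbon dioxide from the bicyclic adduct of a 2-pyrone and an alkene: -9.5 kcal/mol, 54%; this step's own class, 237 steps: +8.3 kcal/mol, 62%. Of every 100 steps of this step's class 100 have the bond in C1-O5's place further along at the saddle point, 0 the one in S9-C8's place, and in 0 the two are level or no call can be made; in this step C1-O5 is the further along. Within one point of the median of this step's class: there lie eight of ten or more of its steps, and so much a next step of the class has to allow for. On the same geometries the more reliable ωB97M-V/def2-TZVP gives this step a barrier of 40.2 kcal/mol and a reaction energy of +17.8 kcal/mol. At ωB97M-V/def2-TZVP the median reaction energy for this step's class would be about +17 kcal/mol in place of +8.3 kcal/mol.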